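How high is the barrier for this amide? We put the molecule on the board: `Fc1c(cccc1F)[CH2:4][N:1]([C:3]([C:2](F)(F)F)=[O:5])[CH2:6]c1ccc(cc1)F`. Behind energies and structures stands a neural network potential named OrbMol v2. We read the drawing from the carbonyl outward. C3 carries O5 and the trifluoromethyl carbon C2, and its third bond goes to N1. N1 holds a pair of benzyl arms. Through C4 we reach a ring with fluorines at the ortho and meta positions, and through C6 a ring with a single fluorine at the para position. What happens here is a turn around the carbon-nitrogen bond in a tertiary amide. The axis is C3-N1, with O5 and C2 on one end and C4 and C6 on the other. Each ring stands behind its methylene carbon.

The drawing leaves several things open, and we write them up as questions. Which arm faces O5 at each end of the motion? How do the arms sit at the transition state? Does the axis itself stretch along the way? Does N1 keep its geometry? Do the carbonyl bond and the bond to C2 respond? Do start and end sit level in energy?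

We take the answers in turn. Before the turn C4 stands on the side of O5, and after the turn C6 does. The torsion angle O5-C3-N1-C6 reads 76° in the transition state, against about 175° before the turn and about 5° after the turn. The dihedral angle O5-C3-N1-C4 goes from about -5° before the turn to -79° in the transition structure and to about -175° after the turn. At the saddle point both groups on N1 lean toward O5, one on each face of the carbonyl plane. C3-N1 measures 1.41 Å in the transition state, against 1.35 Å before the turn and 1.35 Å after the turn. Before the turn the sum of the three bond angles at N1 is 360°, at the transition state about 355°, after the turn 360°. At the saddle point C3-O5 reads 1.20 Å; it is 1.21 Å before the turn and 1.21 Å after the turn. C3-C2 stays at 1.55 Å throughout. The potential approximates ωB97M-V with def2-TZVPD.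

We turn to the energies. Barriers count from the starting minimum, as gas-phase electronic energy. We find a 21.4 kcal/mol barrier for the turn. A single initial conformer lies behind the barrier. End minus start comes to 0.8 kcal/mol, and the two count as level. Only one of the two paths over the top was followed.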